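How far along its path does the saddle point of this step lie, and where does that place the step among others of its class?

The ring of atoms in which the bonds change can be read from the reaction as drawn, `C=CC[N+:6](=[CH2:5])[O-:8].COC(=O)[CH:7]=[CH2:4]>>C=CC[N:6]1[CH2:5][C@@H:7](C(=O)OC)[CH2:4][O:8]1`: at the saddle point it has five atoms, C5, N6 and O8 of one reactant and C7 and C4 of the other. The step drawn here, read from left to right, is a 1,3-dipolar cycloaddition of a nitrone to an alkene.

The reactant on the left is the nitrone. Its N6 carries a formal positive charge and is double-bonded to C5 and single-bonded to O8, which carries a formal negative charge. C5 is a methylene end with two hydrogens and no other group. O8 has no other neighbour. The third substituent on N6 is an allyl group, joined through its methylene carbon; its own carbon-carbon double bond stands outside the reacting atoms and is drawn unchanged in the product.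

The alkene is methyl acrylate. Its C4 is a terminal methylene end with two hydrogens, and C7 is the alkene carbon with one hydrogen and the methyl ester group. The carbonyl carbon of the ester is joined directly to C7, so this group stands right at a reacting atom, and it is drawn unchanged in the product.

Two bonds form: C5-C7 joins the methylene end of the nitrone to the ester-bearing carbon, and O8-C4 joins the nitrone oxygen to the terminal methylene end of the alkene. C5-N6 drops to a single bond, and C7-C4 drops to a single bond. N6-O8 is drawn as a single bond on both sides. Both formal charges are gone from the product, in which N6 has three single bonds, to C5, O8 and the allyl group. The product ring runs from N6 through C5, C7, C4 and O8 back to N6. The ester group stands on C7, the ring carbon between C5 and C4, and C7 is a stereocentre, drawn with one configuration. The transition state of this path is exo, with the ester carbonyl group s-trans to the reacting C7-C4 double bond.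

A bond's progress is the share made of its change in Wiberg bond order from end to end of the path; the energies, electronic, in the gas phase, at B3LYP-D3(BJ)/def2-SVP, count from the complex of the two partners. 11.2 kcal/mol is the barrier, -21.3 kcal/mol the reaction energy. At the saddle point C5-C7 measures 2.25 Å (bond order 0.34) and O8-C4 measures 1.99 Å (bond order 0.43). At the saddle point the two forming bonds have come 40% of their way on the mean; its class, 415 steps computed alike, has a median of 39%, with eight of ten from 30% to 42%: this step lies inside that span. These steps split at their median reaction energy, -20.9 kcal/mol: the more downhill half has its saddle points at a median of 37%, the other half at 41%: in this class the bonds have come less far at the saddle points of the more downhill steps; this step is of the more downhill half. Three classes, computed alike and ordered by their median reaction energies, each with that median and, behind it, the median of how far the bonds have come at its saddle points: 158 steps of the kind a 1,3-dipolar cycloaddition of an azimine to an alkyne: -51.5 kcal/mol, 30%; this step's own class, 415 steps: -20.9 kcal/mol, 39%; 58 steps of the kind a 1,5-electrocyclisation of a vinyldiazo compound to a 3H-pyrazole: -2.4 kcal/mol, 41%. In this step's class the bonds have come within 9 points of the class's median in eight of ten or more of the steps: so much to allow for on a next step of the class; less far the more downhill that next step is. At the more reliable ωB97M-V/def2-TZVP the median reaction energy for the 1,5-electrocyclisation of a vinyldiazo compound to a 3H-pyrazole would be about -9 kcal/mol in place of -2.4 kcal/mol.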